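I start with the bonds in `C[Si](C)(C)O[CH2:2][C:4](=[O:9])[N-:3][Cl:8]>>C[Si](C)(C)O[CH2:2][N:3]=[C:4]=[O:9].[Cl-:8]`. C2-N3 has to form. C2-C4 has to break, and N3-Cl8 has to break as well. C4-N3 rises to a double bond. That is my list of changes.

The step drawn here, read from left to right, is a Hofmann rearrangement of an N-haloamide anion to an isocyanate and a halide ion.

Now I read the two ends. The reactant carries a formal negative charge on N3, and N3 is bonded to both C4 and Cl8. C2 is a methylene carbon, bonded to C4 and to the oxygen of the trimethylsilyl ether. On the right, C2 is bonded to N3, and Cl8 stands alone as the chloride ion with the negative charge. The trimethylsilyl group and its oxygen keep their bonds as drawn.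

Two questions are open. How high is the saddle point between these ends? How far does that number move when I change the kind of energy?

I fix the convention now. The level is ωB97M-V/def2-TZVP//B3LYP-D3(BJ)/ma-def2-SVP (with p functions on hydrogen) in a conductor-like polarizable continuum model of water and the energies are given in electronic energy, unless something else is named; a barrier is counted from the reactant at its lowest located minimum; the geometries were optimised in that medium too.

I begin with the bare electronic energy. The step has a barrier of 20.0 kcal/mol in electronic energy above the reactant at its lowest located minimum at ωB97M-V/def2-TZVP//B3LYP-D3(BJ)/ma-def2-SVP (with p functions on hydrogen) in a conductor-like polarizable continuum model of water.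

Next I add the zero-point energy. That gives a barrier of 18.5 kcal/mol in electronic energy with zero-point energy above the reactant at its lowest located minimum at ωB97M-V/def2-TZVP//B3LYP-D3(BJ)/ma-def2-SVP (with p functions on hydrogen) in a conductor-like polarizable continuum model of water.

I move on to enthalpy. The step now carries a barrier of 18.6 kcal/mol in enthalpy above the reactant at its lowest located minimum at ωB97M-V/def2-TZVP//B3LYP-D3(BJ)/ma-def2-SVP (with p functions on hydrogen) in a conductor-like polarizable continuum model of water.

Then I take free energy with every mode harmonic. Here I get a barrier of 19.1 kcal/mol in free energy (harmonic, 1 atm) above the reactant at its lowest located minimum at ωB97M-V/def2-TZVP//B3LYP-D3(BJ)/ma-def2-SVP (with p functions on hydrogen) in a conductor-like polarizable continuum model of water.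

The treatment after Grimme places each vibration's entropy between that of a harmonic oscillator and that of a free rotor, closer to the rotor the softer the vibration, and it keeps zero-point energy and enthalpy harmonic. With it I have a barrier of 18.6 kcal/mol in free energy (low modes after Grimme, 1 atm) above the reactant at its lowest located minimum at ωB97M-V/def2-TZVP//B3LYP-D3(BJ)/ma-def2-SVP (with p functions on hydrogen) in a conductor-like polarizable continuum model of water.

The standard state comes last, and I return to harmonic modes for it. The step has a barrier of 19.1 kcal/mol in free energy (harmonic, 1 M) above the reactant at its lowest located minimum at ωB97M-V/def2-TZVP//B3LYP-D3(BJ)/ma-def2-SVP (with p functions on hydrogen) in a conductor-like polarizable continuum model of water. With Grimme's low modes at that standard state, I write down a barrier of 18.6 kcal/mol in free energy (low modes after Grimme, 1 M) above the reactant at its lowest located minimum at ωB97M-V/def2-TZVP//B3LYP-D3(BJ)/ma-def2-SVP (with p functions on hydrogen) in a conductor-like polarizable continuum model of water.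

Where does the step lead?

The path ends with a reaction energy of -39.5 kcal/mol in electronic energy between the minima at the two ends of the path at ωB97M-V/def2-TZVP//B3LYP-D3(BJ)/ma-def2-SVP (with p functions on hydrogen) in a conductor-like polarizable continuum model of water.

The calculation also gives a reaction energy of -47.4 kcal/mol in electronic energy between the minima at the two ends of the path at B3LYP-D3(BJ)/ma-def2-SVP (with p functions on hydrogen) in a conductor-like polarizable continuum model of water.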